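Which bonds have to break in `Fc1ccccc1[C:1]1=[CH:6][CH2:2][N:5]=[N:7][CH2:3]1>>Fc1ccccc1[C:1]([CH:6]=[CH2:2])=[CH2:3].[N:5]#[N:7]`? C2-N5 and C3-N7, the two bonds that tie the nitrogens to the carbons. The step drawn here, read from left to right, is a retro-Diels-Alder loss of dinitrogen from a 3,6-dihydropyridazine to a diene.

What do you have on each side? On the left stands one molecule, a six-membered ring of four carbons and two nitrogens, with a fluorophenyl group on one of its carbons. On the right stand two molecules: an open-chain diene and dinitrogen.

And which bonds are new? No pair of atoms gets a bond that it lacked on the left; what you see instead is a change of drawn bond type. Take the nitrogens: N7-N5 is a double bond in the ring and the triple bond of dinitrogen on the right. Now take the carbons. C6-C1 is the double bond of the ring, and it drops to a single bond. C2-C6 rises to a double bond. C1-C3 rises to a double bond.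

What sits at the reacting carbons? C2 and C3 are methylene groups in the ring, and each becomes a terminal methylene of the diene. C6 carries one hydrogen. C1 carries the fluorophenyl group, with the fluorine at the position next to the benzene carbon joined to C1. Where does that group end up? On an inner carbon of the diene chain, which runs C2, C6, C1, C3.

Throughout this class one molecule becomes two; both reaction energies are taken between the separate, relaxed molecules of the two sides, the reactant side's energy being taken off the product side's; geometries, harmonic frequencies and energies are all computed at B3LYP-D3(BJ)/def2-SVP in the gas phase; each species counts as an ideal gas at 1 atm, 298.15 K. For this step the calculation gives a reaction energy of -29.0 kcal/mol in electronic energy and of -44.0 kcal/mol in free energy: its correction is -15.0 kcal/mol. One molecule ends as two, so vibration has turned into free motion: the entropy term alone comes to -12.5 kcal/mol; the remaining -2.5 kcal/mol of the correction comes from zero-point energy and thermal enthalpy. Over all 8,144 computed steps in which one molecule becomes two, whatever their class, none larger than 24 non-hydrogen atoms, the corrections centre on a median of -15.1 kcal/mol, with four in five between -17.1 kcal/mol and -13.3 kcal/mol; for a step whose class is not counted, that gives: electronic reaction energy less 15.1 kcal/mol, margin 2.0 kcal/mol. The margin is too narrow for some kinds of splitting, though, which take off about 18 kcal/mol. Set apart as this class, 345 counted steps show a median correction of -14.8 kcal/mol, with -15.4 kcal/mol to -14.1 kcal/mol for four in five; this step lies inside that range. On a further step of the class the estimate of the reaction energy in free energy is its electronic reaction energy less 14.8 kcal/mol, give or take 0.7 kcal/mol (how far that range reaches from its median); both margins are on the correction between the two kinds of energy, neither on the level's own error. For this step the count of molecules alone leads to -44.1 kcal/mol, the calculation to -44.0 kcal/mol: a gap of 0.1 kcal/mol, inside the count's margin of 2.0 kcal/mol. With the class's median instead, -29.0 kcal/mol less 14.8 kcal/mol makes -43.8 kcal/mol, 0.2 kcal/mol away from the computed -44.0 kcal/mol, inside the class's margin of 0.7 kcal/mol; on this step the rule by the count of molecules is the closer of the two. B3LYP-D3(BJ)/def2-SVP puts this step's electronic reaction energy too high: on the same geometries ωB97M-V/def2-TZVP gives -34.9 kcal/mol.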